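`COC(OC)[S@@+:2]([CH2-:6])[C:3](C)(C)[CH3:9]>>COC(OC)[S:2][CH3:6].C[C:3](C)=[CH2:9]`

`C[C:3](C)([S@@+:2](c1cc(F)cc(F)c1)[CH2-:6])[CH3:9]>>Fc1cc(F)cc([S:2][CH3:6])c1.C[C:3](C)=[CH2:9]`

Read from left to right, both reactions drawn here are of one class: each is an alpha',beta elimination of a free sulfonium ylide over five centres, the ylide carbon taking the beta hydrogen, giving an alkene and a sulfide.

The two reactants differ in a single group on S2: the dimethoxymethyl member carries there a carbon bearing one hydrogen and two methoxy groups, and the 3,5-difluorophenyl member a benzene ring attached through one ring carbon, with a fluorine atom on each of the two ring positions meta to that carbon. Each reactant is a sulfonium ylide in which S2, formally positive, is bonded to three carbons: the varied group; C6, a methylene carbon with the formal negative charge; and C3, the quaternary carbon of a tert-butyl group. C9 is one of the three methyl carbons on C3, and H9 is one of the hydrogens on C9. In both reactions H9-C6 forms, H9-C9 and C3-S2 break, and C9-C3 rises to a double bond. The changed group stands directly on S2, one end of the bond C3-S2 that breaks; its own bond to S2 stays intact. The products are isobutene, the same in both reactions, and a sulfide in which S2 holds the varied group and C6, now a methyl group: dimethoxymethyl methyl sulfide and 3,5-difluorophenyl methyl sulfide.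

At 1.0 kcal/mol or less a gap counts as too close to call; the numbers compared are electronic energies in the gas phase; the two barriers have the same kind of zero: the reactant at its lowest located minimum; the geometries come from B3LYP-D3(BJ)/def2-SVP for both levels.

At B3LYP-D3(BJ)/def2-SVP the barrier is 10.8 kcal/mol for the dimethoxymethyl member and 9.7 kcal/mol for the 3,5-difluorophenyl member; the gap is 1.1 kcal/mol, and the lower barrier is the 3,5-difluorophenyl member's.

For the dimethoxymethyl member the barrier at ωB97M-V/def2-TZVP is 19.3 kcal/mol, for the 3,5-difluorophenyl member it is 19.4 kcal/mol, a gap of 0.1 kcal/mol: too close to call.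

The change from B3LYP-D3(BJ)/def2-SVP to ωB97M-V/def2-TZVP moves the dimethoxymethyl member's barrier by +8.5 kcal/mol and the 3,5-difluorophenyl member's by +9.7 kcal/mol; taken as the 3,5-difluorophenyl member's barrier less the dimethoxymethyl member's, the gap is -1.1 kcal/mol at B3LYP-D3(BJ)/def2-SVP and +0.1 kcal/mol at ωB97M-V/def2-TZVP, a move of 1.2 kcal/mol.

Over 40 counted pairs, made of 33 reactions of this class, barriers move by 9.7 kcal/mol in the median, gaps by 0.8 kcal/mol, each taken without its sign; in eight of ten pairs the gap moves by 1.2 kcal/mol at most; where the gap is called at B3LYP-D3(BJ)/def2-SVP, in 24 pairs, the order holds at ωB97M-V/def2-TZVP in 21, turns in none and is too close to call in 3; this pair is one of those counted.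

Should a further pair of this class come up, carry the gap over from B3LYP-D3(BJ)/def2-SVP to ωB97M-V/def2-TZVP unchanged and allow 1.2 kcal/mol, which covers eight cases of ten; against a gap's 0.8 kcal/mol, a barrier's own median move is 9.7 kcal/mol: twice as much or more; what is counted is what the change of level does to a pair's gap, not the error of either level.

The gap of this pair moves by 1.2 kcal/mol, which lies within the 1.2 kcal/mol that covers eight cases of ten; the order of the two is called at B3LYP-D3(BJ)/def2-SVP and too close to call at ωB97M-V/def2-TZVP.

How often such an estimate holds was counted on some computed cases of the class; for further cases it may hold less often.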